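How far along its path does the saddle point of this step lie, and where does that place stand among the steps of its class?

In `C[BH-:7](C)[O+:2]=[C:8]1CCC1>>C[B:7](C)[O:2][CH:8]1CCC1`, H7-C8 forms. B7-H7 breaks. The step drawn here, read from left to right, is a hydride shift from boron to carbon in the Lewis adduct of a borane and a carbonyl compound.

The reactant `C[BH-:7](C)[O+:2]=[C:8]1CCC1` is the adduct of dimethylborane and cyclobutanone, joined through a single bond between B7 and O2. Boron B7 has four neighbours as drawn: two methyl groups, O2 and H7. It carries a formal negative charge, and O2 carries a formal positive charge. O2 is joined to C8 by a double bond. C8 has three neighbours and bears no hydrogen: O2 and two methylene groups. Both drawn molecules carry a four-membered carbon ring. C8 is a member of that ring, and the remaining ring atoms are three methylene groups, two of them bonded to C8. The ring bears no substituent apart from the oxygen on C8. Methyl groups are the only carbon groups on B7, in the reactant and in the product.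

The product `C[B:7](C)[O:2][CH:8]1CCC1` is neutral at every atom as drawn. Here B7 has three neighbours: the two methyl groups and O2. C8 has four: O2, the former H7 and the two ring methylene groups. O2 stands between B7 and C8 with a single bond to each. Between the two drawings H7 moves from B7 to C8, and this hydrogen is the one atom that changes its partner. H7-C8 is the one new bond, B7-H7 is the one bond lost, and C8-O2 drops to a single bond. In both drawings B7 and O2 are joined by a single bond. The ring, the methyl groups and the methylene groups appear unchanged on the two sides.

Energies are electronic, at B3LYP-D3(BJ)/def2-SVP in the gas phase, counted from the minimum at the reactant end of the path; how far a bond has come means the share made of its change in Wiberg bond order between the path's two ends. The step has a barrier of 12.4 kcal/mol and a reaction energy of -40.7 kcal/mol. The saddle point in numbers: H7-C8 1.91 Å (bond order 0.10) and B7-H7 1.26 Å (bond order 0.79). There the two forming and breaking bonds have come 14% of their way on the mean; in its class, 85 steps computed alike, the median is 10% and eight of ten lie between 4% and 14%: this step lies at the upper edge of that span, within a point of its end. Of these steps the half with a reaction energy of -37.5 kcal/mol or under has its saddle points at a median of 12%, the other half at 10%: 2 points apart, the more downhill half the further along, but step by step the tie is weak (a correlation of -0.16 between reaction energy and progress; short of -0.50): in this class the two halves do not part clearly; this step is of the more downhill half. Taken class by class, 116 classes computed alike: the classes' saddle points lie at a median of 27% in the third with the most downhill median reaction energies (-107.7 kcal/mol to -31.9 kcal/mol), 40% in the middle third, 51% in the third at the uphill end (-6.0 kcal/mol to +37.8 kcal/mol); this step's class, at -37.5 kcal/mol, belongs to the first third; for related steps textbooks know this direction, the more downhill the earlier the saddle point, as the Hammond postulate; inside this step's own class, as said, the halves do not show it. Eight of ten or more of the steps of this step's class keep within 6 points of its median; allow for as much on a next step of the class.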